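`C[N:1](C)[C@@:6]1(COc2ccccc2)[N:3]=[N:8]1`

You want two bonds in view as you read this reaction, C6-N3 and C6-N8: `C[N:1](C)[C@@:6]1(COc2ccccc2)[N:3]=[N:8]1>>C[N:1](C)[C:6]COc1ccccc1.[N:3]#[N:8]`. As drawn, from left to right, this step is a loss of dinitrogen from a diazirine to a carbene.

What does the reactant look like? C6, N3 and N8 make up a three-membered ring, and N3 and N8 are joined by a double bond inside that ring. Each ring nitrogen carries one bond to C6 and the double bond to its neighbour, and neither bears a further group. What else sits on C6? Two groups outside the ring. One is a dimethylamino group, attached through N1, with its two methyl groups on N1. The other is a methylene carbon that carries an oxygen, and that oxygen carries a phenyl ring. C6 therefore has four bonds to four neighbours: N1, N3, N8 and the methylene carbon.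

Now the changes, as the drawing gives them. C6-N3 breaks, and C6-N8 breaks in the same step. Which bond changes its order? N3-N8 rises to a triple bond. Do any two atoms that were apart become joined? None do: the drawing shows no new bond between separate atoms.

What stands on the right-hand side? Two molecules, where the left-hand side has one. One is dinitrogen, with N3 and N8 bonded to each other and to nothing else. The other is `C[N:1](C)[C:6]COc1ccccc1`, in which C6 bears two neighbours, N1 and the methylene carbon. No formal charge is drawn on any atom on either side of the arrow.

Counted from the reactant at its lowest located minimum; in this class one molecule passes through the saddle point; all at B3LYP-D3(BJ)/def2-SVP in the gas phase, the geometries and harmonic frequencies too. The energy that vibrations keep at absolute zero, the zero-point energy, differs between starting point and saddle point: that difference is added. The barrier goes from 16.3 kcal/mol in electronic energy to 14.5 kcal/mol with zero-point energy: by -1.8 kcal/mol. Four in five of 53 counted reactions of the class show a correction from -2.4 kcal/mol to -1.7 kcal/mol, median -2.0 kcal/mol. What to try on a further reaction of the class: take off 2.0 kcal/mol, allow a margin of 0.4 kcal/mol; at least four cases in five stayed inside that. Here: 16.3 kcal/mol less 2.0 kcal/mol leaves 14.3 kcal/mol, against 14.5 kcal/mol computed: 0.2 kcal/mol apart, inside the margin.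

How often such an estimate holds was counted on some computed cases of the class; for further cases it may hold less often.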